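The ring of atoms in which the bonds change is the thing to find in `C[C:2]#[N+:5][O-:1].O=S(=O)(c1ccc(Cl)cc1)[C:8]#[N:3]>>C[c:2]1[n:5][o:1][c:8](S(=O)(=O)c2ccc(Cl)cc2)[n:3]1`. In the left-hand molecule a chain runs from C2, which carries the methyl group, through N5 to O1. In the right-hand molecule C8 carries the sulfonyl group with its chlorophenyl ring and is triple-bonded to N3. Link C2 to N3 and O1 to C8, and a five-membered ring closes in the product, with the methyl group on C2 and the sulfonyl group on C8. At the saddle point, C2, N5, O1, C8 and N3 are the ring of five reacting atoms.

The step drawn here, read from left to right, is a 1,3-dipolar cycloaddition of a nitrile oxide to a cyano group.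

Two bonds form, C2-N3 and O1-C8, and the formal charges drawn on N5 and O1 are gone from the product. A chemist reading this result has three plain questions. How high is the saddle point above the two separate starting molecules? How much energy lies between the two sides of the reaction? And how far do those numbers differ from one level of theory to another?

The saddle point and the minima on both sides were optimised at B3LYP-D3(BJ)/def2-SVP, and every other level here is a single point on those geometries. Here the level is B3LYP-D3(BJ)/def2-SVP in the gas phase, energies are told in electronic energy and a barrier is measured from the separated molecules, save where something else is named.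

For the climb to the saddle point, the calculation finds a barrier of 5.1 kcal/mol in electronic energy above the separated molecules at B3LYP-D3(BJ)/def2-SVP in the gas phase. The whole step, from starting materials to ring, comes out with a reaction energy of -58.6 kcal/mol in electronic energy between the separate, relaxed molecules of the two sides at B3LYP-D3(BJ)/def2-SVP in the gas phase.

The same questions now go to M06-2X/6-31G(d). The saddle point here carries a barrier of 8.2 kcal/mol in electronic energy above the separated molecules at M06-2X/6-31G(d)//B3LYP-D3(BJ)/def2-SVP in the gas phase. For the whole step the figure is a reaction energy of -66.0 kcal/mol in electronic energy between the separate, relaxed molecules of the two sides at M06-2X/6-31G(d)//B3LYP-D3(BJ)/def2-SVP in the gas phase. Set beside the geometry's own level, from B3LYP-D3(BJ)/def2-SVP to M06-2X/6-31G(d)//B3LYP-D3(BJ)/def2-SVP the barrier, counted from the separated molecules, rises by 3.1 kcal/mol; both barriers are in electronic energy in the gas phase.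

The remaining level to ask is ωB97X-D/def2-TZVP. Reaching the saddle point now takes a barrier of 12.4 kcal/mol in electronic energy above the separated molecules at ωB97X-D/def2-TZVP//B3LYP-D3(BJ)/def2-SVP in the gas phase. The whole step comes out with a reaction energy of -59.4 kcal/mol in electronic energy between the separate, relaxed molecules of the two sides at ωB97X-D/def2-TZVP//B3LYP-D3(BJ)/def2-SVP in the gas phase. Again beside the geometry's own level, from B3LYP-D3(BJ)/def2-SVP to ωB97X-D/def2-TZVP//B3LYP-D3(BJ)/def2-SVP the barrier, counted from the separated molecules, rises by 7.3 kcal/mol; both barriers are in electronic energy in the gas phase.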